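Which bonds have to be made and broken in `C[C:3]#[N+:5][CH-:4][C:9](Oc1ccccc1)=[CH2:8]>>C[C:3]1=[N:5][CH:4]=[C:9](Oc2ccccc2)[CH2:8]1`?

As drawn, from left to right, this step is a 1,5-electrocyclisation of a C-vinyl nitrile ylide.

One bond has to be made, C3-C8, and none of the drawn bonds between two atoms is lost outright. Three others change their drawn order in the same step: C3-N5 drops from a triple to a double bond, C9-C8 drops to a single bond, and C4-C9 rises to a double bond. C4-N5 is drawn as a single bond on both sides.

What does the reactant carry at these atoms? It is an open chain of five atoms, C3, N5, C4, C9 and C8, with formal charges on two of them: N5 is positive and C4 is negative. C3 bears a methyl group and is triply bonded to N5. C4 bears one hydrogen. C9 bears a phenoxy group, joined through its oxygen, and C8 is a methylene end with two hydrogens, doubly bonded to C9.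

What is new in the product? The structure `C[C:3]1=[N:5][CH:4]=[C:9](Oc2ccccc2)[CH2:8]1` is neutral as drawn and holds a five-membered ring of C3, N5, C4, C9 and C8, closed by the new C3-C8 bond. The ring has two double bonds, C3-N5 and C4-C9, and C8 now stands in it as a methylene carbon between C3 and C9.

Gas phase, electronic energies, barriers from the reactant at its lowest located minimum; the geometries come from B3LYP-D3(BJ)/def2-SVP.

From B3LYP-D3(BJ)/def2-SVP to ωB97M-V/def2-TZVP this step's barrier goes from 13.6 kcal/mol to 11.4 kcal/mol: by -2.2 kcal/mol. Over 39 steps of the class, computed alike, that change has a median of -2.7 kcal/mol; its middle eight tenths run from -3.3 kcal/mol to -2.3 kcal/mol: this step lies over the upper end of that span. The barrier at B3LYP-D3(BJ)/def2-SVP with the class's median added came within 0.6 kcal/mol of the barrier at ωB97M-V/def2-TZVP in eight of ten or more of these steps: allow for as much on a next step of the class. For this step too the sum came within the allowance: 10.9 kcal/mol, 0.5 kcal/mol from its barrier at ωB97M-V/def2-TZVP; that allowance is the span's longer side: a step can lie beyond the nearer end of the span and within the allowance; with nothing added the two barriers lie 2.2 kcal/mol apart; this step is itself among the 39 steps counted.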